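Which bonds change in the step `C[Se@:1](=[O:9])[CH2:4][CH2:3]C1CCC1>>C[Se:1][OH:9].C1CC([CH:3]=[CH2:4])C1`, and what barrier does the calculation give for it?

The step drawn here, read from left to right, is a selenoxide syn elimination.

The bond H3-O9 forms, H3-C3 breaks, C4-Se1 breaks, Se1-O9 drops to a single bond, and C3-C4 rises to a double bond. One molecule goes in and two come out, and no formal charge is drawn on any atom on either side.

The reactant `C[Se@:1](=[O:9])[CH2:4][CH2:3]C1CCC1` is a selenoxide. Its selenium, Se1, carries three groups as drawn: a methyl group, the oxygen O9 by a double bond, and a saturated chain that starts at C4. The drawing also gives Se1 a defined configuration. C4 is a methylene carbon that stands between Se1 and C3. C3 is a methylene carbon as well: it carries H3, a second hydrogen and a cyclobutyl group. Along the chain, O9 and H3 are separated by Se1, C4 and C3. The methyl group on selenium takes no part in any of the listed changes.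

The cyclobutyl group is a saturated ring of four carbons, joined to C3 by one single bond. None of the ring bonds changes in this step, and the ring passes unchanged into the alkene.

The two products are `C[Se:1][OH:9]`, in which O9 now bears the former H3 and Se1 has lost its link to the chain, and `[CH2:4]=[CH:3]C1CCC1`, vinylcyclobutane, in which the new double bond joins C3, bearing the ring and one hydrogen, to C4, now a terminal methylene end.

Geometries from B3LYP-D3(BJ)/def2-SVP; on them electronic energies in the gas phase, barriers from the reactant at its lowest located minimum.

At M06-2X/def2-TZVP this step's barrier is 26.2 kcal/mol, at ωB97M-V/def2-TZVP 26.9 kcal/mol: a move by +0.7 kcal/mol.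

Its class, 57 steps computed alike, has a median of +0.8 kcal/mol for that change, with eight of ten from +0.4 kcal/mol to +1.1 kcal/mol: this step lies inside that span.

A next step of this class computed alike: its barrier at M06-2X/def2-TZVP plus the class's median, give or take 0.4 kcal/mol, is what to expect at ωB97M-V/def2-TZVP: it held in eight of ten or more of these steps.

On this step itself 26.2 kcal/mol with the median added gives 27.0 kcal/mol, 0.1 kcal/mol from the 26.9 kcal/mol at ωB97M-V/def2-TZVP: within that allowance; without the median added the miss is 0.7 kcal/mol; this step is itself among the 57 steps counted.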